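The groups at the reacting atoms can be read from the reaction as drawn, `C[N+:4]([CH-:8][C:3](C1OCCO1)=[CH2:7])=[CH2:9]>>C[N:4]1[CH:8]=[C:3](C2OCCO2)[CH2:7][CH2:9]1`: the nitrogen N4 carries a methyl group and the positive formal charge, and it stands between the carbons C8 and C9. C9 is a methylene end, joined to N4 by a double bond. C8 carries one hydrogen and the negative formal charge, and a single bond joins it to C3. C3 carries a saturated five-membered ring with two oxygen atoms, attached through the ring carbon that lies between those oxygens. A double bond joins C3 to C7, a second methylene end. As drawn, from left to right, this step is a 1,5-electrocyclisation of a C-vinyl azomethine ylide. The reactant is an open chain of five atoms, running C9, N4, C8, C3, C7, with a methylene group at each end, so the step can link the two ends. The new bond C9-C7 forms. N4-C9 drops to a single bond, and C3-C7 drops to a single bond. C8-C3 rises to a double bond. As drawn, no bond breaks, and the methyl group and the oxygen ring stay on N4 and C3. The product, `C[N:4]1[CH:8]=[C:3](C2OCCO2)[CH2:7][CH2:9]1`, is neutral and holds a new five-membered ring that contains N4, C8, C3, C7 and C9. In this ring, N4 is an uncharged nitrogen, C8 bears its one hydrogen and a double bond to C3, and C7 and C9 are two linked methylene groups. Electronic energies in the gas phase, barriers from the reactant at its lowest located minimum; both levels on geometries from B3LYP-D3(BJ)/def2-SVP. Between B3LYP/def2-SVP and B3LYP-D3(BJ)/def2-SVP this step's barrier moves by 0.0 kcal/mol: from 10.4 kcal/mol to 10.4 kcal/mol. That move has a median of -0.5 kcal/mol in its class (49 steps computed alike) and runs from -1.0 kcal/mol to +0.1 kcal/mol in eight of ten: this step lies inside that span. A small median move, -0.5 kcal/mol: what counts on a next step of this class computed alike is the allowance, 0.6 kcal/mol around the barrier at B3LYP/def2-SVP with the median added: it held in eight of ten or more of these steps. On this step itself 10.4 kcal/mol with the median added gives 9.9 kcal/mol, 0.5 kcal/mol from the 10.4 kcal/mol at B3LYP-D3(BJ)/def2-SVP: within that allowance; with nothing added the two barriers lie 0.0 kcal/mol apart; this step is one of the 49 steps counted.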